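In the reaction as drawn, `O=[C:2]([CH:7]=[N+:9]=[N-:1])[CH2:8]Cc1ccoc1>>[N:1]#[N:9].O=[C:2]=[CH:7][CH2:8]Cc1ccoc1`, the carbonyl carbon C2 bears the oxygen atom, the diazo carbon C7 and the methylene carbon C8. The step drawn here, read from left to right, is a Wolff rearrangement.

C7 carries one hydrogen and is double-bonded to N9, which bears the formal positive charge; N9 is in turn double-bonded to the terminal N1, which bears the formal negative charge. From C8, a second methylene group leads to a furan ring, a five-membered ring with one oxygen atom, attached through a carbon that has no bond to that oxygen. The left side is one neutral molecule, the diazo ketone `[N-:1]=[N+:9]=[CH:7][C:2](=O)[CH2:8]Cc1ccoc1`. The right side holds two molecules: dinitrogen, `[N:1]#[N:9]`, built from N9 and N1, and the ketene `O=[C:2]=[CH:7][CH2:8]Cc1ccoc1`. Two bonds break and one forms. C7-N9 breaks, and N9 departs with N1, the two atoms now joined by a triple bond. C8-C2 breaks and C8-C7 forms, as C8 passes from C2 to C7. C2-C7 rises to a double bond, and C2 now has double bonds to both C7 and the oxygen atom. C7 bears its hydrogen and C8. The product side carries no formal charges.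

Electronic energies in the gas phase are used throughout; both levels are run on one set of geometries, from B3LYP-D3(BJ)/def2-SVP; by reaction energy is meant the difference between the separate, relaxed molecules of the two sides. This step's reaction energy is -23.8 kcal/mol at B3LYP/def2-SVP and -20.7 kcal/mol at B3LYP-D3(BJ)/def2-SVP; that is a shift of +3.1 kcal/mol. Within the class, over 110 counted steps, the median shift is +3.0 kcal/mol and eight of ten fall between +2.1 kcal/mol and +3.8 kcal/mol; among those counted, this step lies inside that span. On a further step of the class, add 3.0 kcal/mol to the value at B3LYP/def2-SVP, and the result estimates that step's reaction energy at B3LYP-D3(BJ)/def2-SVP, give or take 0.9 kcal/mol, as far as that span reaches from the median; that margin is on the change of level alone. On this step: -23.8 kcal/mol plus 3.0 kcal/mol gives -20.8 kcal/mol; the value computed at B3LYP-D3(BJ)/def2-SVP is -20.7 kcal/mol, 0.1 kcal/mol away, inside the margin. With the geometries unchanged, a better level, ωB97M-V/def2-TZVP, gives this step a reaction energy of -32.1 kcal/mol.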